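`FC(F)(F)[C:4]([CH:2]=[CH2:9])=[CH2:6].O=C/[CH:5]=[CH:1]/Cl`

Six atoms make up the ring in which the bonds change: C6, C4, C2 and C9 from one molecule, C5 and C1 from the other. The four carbons belong to the diene `C=CC(=C)C(F)(F)F`, labelled `FC(F)(F)[C:4]([CH:2]=[CH2:9])=[CH2:6]`. Its two ends, C6 and C9, are methylene carbons. Of its two inner carbons, C4 carries a trifluoromethyl group and C2 carries a hydrogen. The remaining two carbons belong to the alkene `O=C/C=C/Cl`, labelled `O=C/[CH:5]=[CH:1]/Cl`. C5 bears a formyl group and a hydrogen; C1 bears a chlorine atom and a hydrogen. The formyl group and the chlorine atom stand trans across the double bond of this alkene. Each of the two groups thus sits directly on a reacting carbon, as does the trifluoromethyl group on the diene.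

The two molecules join end to end. C9-C1 forms, and in the same step C6-C5 forms. No bond breaks. Within the diene, C2-C4 rises to a double bond, C9-C2 drops to a single bond, and C4-C6 drops to a single bond. In the alkene, C1-C5 drops to a single bond. The path taken here is endo, with the diene s-cis.

The product is the cyclohexene `O=C[C@H]1CC(C(F)(F)F)=CC[C@@H]1Cl`, labelled `O=C[C@H:5]1[CH2:6][C:4](C(F)(F)F)=[CH:2][CH2:9][C@@H:1]1Cl`. Its ring runs through C5, C6, C4, C2, C9 and C1, and its one ring double bond joins C4 and C2. The trifluoromethyl group stays on C4, now a carbon of that double bond. The formyl group stays on C5 and the chlorine atom on C1, and these two carbons are ring neighbours and the two stereocentres of the product. The methylene carbon C6 stands between the carbon with the formyl group and the carbon with the trifluoromethyl group. The methylene carbon C9 stands between C2 and the carbon with the chlorine atom.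

49 reactions that we have computed ourselves make up a card of this reaction's class: each, as drawn, a Diels-Alder reaction, each with a path that joins its two ends; all of them are computed here along the path that puts the dienophile's carbonyl, cyano or nitro group endo (under the diene, towards its two inner carbons) and places the carbon that bears it 1,3 to the diene's substituted carbon on the new ring, and pair a 2-substituted open-chain diene with an (E)-1,2-disubstituted alkene. The level is ωB97M-V/def2-TZVP//B3LYP-D3(BJ)/def2-SVP in the gas phase, the energies are electronic, and a barrier counts from the separated molecules. The card's median barrier is 19.3 kcal/mol, and eight of ten of its barriers lie between 15.5 kcal/mol and 25.4 kcal/mol. With each member left out in turn, the median of the others misses its barrier by 3.1 kcal/mol on the mean and comes within two kcal/mol for 37% of them. The card's estimate for this reaction, made without it, comes to 19.3 kcal/mol. The calculation gives a barrier of 16.7 kcal/mol. This barrier lies inside the span in which eight of ten of the card's barriers lie. The estimate is 2.6 kcal/mol too high; this miss is about as large as the card's mean error, 3.1 kcal/mol. At the saddle point, C9-C1 measures 2.07 Å to 2.22 Å in eight of ten of the card's reactions, 2.15 Å by the card's estimate and 2.14 Å in the calculation; C6-C5 measures 2.24 Å to 2.47 Å in eight of ten of the card's reactions, 2.32 Å by the card's estimate and 2.43 Å in the calculation. Judged by how far the bond changes have come, the transition state is early.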